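Which bonds change, and between which atoms, in the step `CC[C:1](=[CH2:5])[CH2:2][O:9][C:4](N(C)C)=[S:3]>>CC[C:1]([CH2:5][S:3][C:4](N(C)C)=[O:9])=[CH2:2]`, and what does each reacting atom bear?

In the reactant `[CH2:5]=[C:1](CC)[CH2:2][O:9][C:4](=[S:3])N(C)C`, C1 carries an ethyl group and has two further carbon neighbours, C2 and C5. C5 is a methylene end, held to C1 by a double bond, and C2 is a methylene group with O9 as its other heavy neighbour. Beyond O9 stands C4, which carries a dimethylamino group and a double bond to S3, an atom with no other neighbour. Hydrogen is the only further substituent on C2 and on C5.

The step drawn here, read from left to right, is a concerted [3,3] rearrangement of an O-allylic thiono compound to the S-allylic thiolo compound.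

As drawn, S3-C5 forms and O9-C2 breaks. C1-C5 drops to a single bond, and C2-C1 rises to a double bond. S3-C4 drops to a single bond, and C4-O9 rises to a double bond. In the product `[CH2:2]=[C:1](CC)[CH2:5][S:3][C:4](=[O:9])N(C)C`, C2 is now the methylene end, S3 links C5 to C4, and O9 is the terminal atom on C4. At the saddle point the reacting atoms form a ring of six atoms, a chair.

In this class one molecule passes through the saddle point; level, geometries and harmonic frequencies: B3LYP-D3(BJ)/def2-SVP; an ideal gas, 298.15 K, 1 atm; barriers count from the reactant at its lowest located minimum. A free energy of activation holds more than the electronic barrier: the changes in zero-point energy and thermal enthalpy, and the entropy change times minus the temperature. +0.2 kcal/mol: that is the correction of this step, whose barrier is 27.7 kcal/mol in electronic energy and 27.9 kcal/mol in free energy. In the 236 steps counted for this class the median correction is -0.9 kcal/mol, four in five from -1.6 kcal/mol to -0.1 kcal/mol; this step's correction lies over that range. An estimate for a further step of the class: its electronic barrier with 0.9 kcal/mol taken off, give or take 0.8 kcal/mol; at least four counted steps in five bear that out. Checked on this step itself: 26.8 kcal/mol from the rule, 27.9 kcal/mol from the calculation, a distance of 1.1 kcal/mol, outside the margin.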